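Notes to self on the alkyne and difluoro ketene closure, which can go two ways round.

Start with the partners: `O=[C:8]=[C:3](F)F` and `C[C:7]#[C:5]C1CCC1`. In the first, C8 carries the oxygen and is double-bonded to C3, and C3 carries both fluorines. In the second, C5 and C7 are the two ends of the triple bond; C5 carries the cyclobutyl ring and C7 carries the methyl group. In the path names below, the heavier group is the cyclobutyl ring and the lighter group is the methyl.

Each end of the triple bond has to pick up one carbon of the other partner, and there are two ways to pair them. One way is drawn as `O=[C:8]=[C:3](F)F.C[C:7]#[C:5]C1CCC1>>C[C:7]1=[C:5](C2CCC2)[C:8](=O)[C:3]1(F)F`: C8-C5 forms and C3-C7 forms, giving `CC1=C(C2CCC2)C(=O)C1(F)F`. This is the heavier-group carbon to carbonyl carbon path. The other way is drawn as `O=[C:8]=[C:3](F)F.C[C:7]#[C:5]C1CCC1>>C[C:7]1=[C:5](C2CCC2)[C:3](F)(F)[C:8]1=O`: C8-C7 forms and C3-C5 forms, giving `C[C:7]1=[C:5](C2CCC2)[C:3](F)(F)[C:8]1=O`. This is the lighter-group carbon to carbonyl carbon path. Two bonds form on each path, and C3-C8 drops to a single bond and C5-C7 to a double bond on both. Each product holds a new four-membered ring, with the carbonyl group and the difluoro carbon as ring neighbours. The two products differ in one thing: whether the carbonyl carbon ends up attached to the ring-bearing alkene carbon or to the methyl-bearing one.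

A convention for later: by bond order is meant the Wiberg bond order in the IAO basis, by charge the IAO charge, at B3LYP-D3(BJ)/def2-SVP.

Open questions. Do the two new bonds grow evenly at each saddle point, or does one come on ahead? How high is each barrier from the separated partners, and can the two be told apart? Do the two products differ in energy?

Geometry to begin with. The saddle point on the heavier-group path has lengths of 2.76 Å for C3-C7 and 1.90 Å for C8-C5 at the transition state of the heavier-group carbon to carbonyl carbon path. On the lighter-group path, the optimised structure shows lengths of 2.74 Å for C3-C5 and 1.94 Å for C8-C7 at the transition state of the lighter-group carbon to carbonyl carbon path.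

Which of the two new bonds has come further on the heavier-group path? C8-C5 is further along than C3-C7 at the transition state of the heavier-group carbon to carbonyl carbon path. And on the lighter-group path? At the transition state of the lighter-group carbon to carbonyl carbon path, C8-C7 is further along than C3-C5. Where do the saddle points sit along the way? The transition state is early in both paths.

Turning to energy, unless something else is named, barriers are counted from the separated molecules and given in electronic energy, in the gas phase, at ωB97M-V/def2-TZVP//B3LYP-D3(BJ)/def2-SVP. Both paths start from the same two molecules, and the barrier in electronic energy above the separated molecules at ωB97M-V/def2-TZVP//B3LYP-D3(BJ)/def2-SVP in the gas phase on the heavier-group carbon to carbonyl carbon path, 2.7 kcal/mol, and that on the lighter-group carbon to carbonyl carbon path, 2.0 kcal/mol, are about the same. Put as a gap, the barrier in electronic energy above the separated molecules at ωB97M-V/def2-TZVP//B3LYP-D3(BJ)/def2-SVP in the gas phase of the lighter-group carbon to carbonyl carbon path and that of the heavier-group carbon to carbonyl carbon path lie 0.7 kcal/mol apart, which counts as about the same. For the verdict, the lighter-group carbon to carbonyl carbon path and the heavier-group carbon to carbonyl carbon path lie too close to name a winner.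

What else can be set side by side at the saddle points? The two paths are about the same in the charge on C3 and the charge on C8, all at the transition state. The charges on the former triple-bond carbons go down path by path. The heavier-group path has -0.01 e on C5 at the transition state of the heavier-group carbon to carbonyl carbon path and 0.05 e on C7. The lighter-group path has 0.00 e on C7 at the transition state of the lighter-group carbon to carbonyl carbon path and 0.05 e on C5.

Then the two products: the reaction energy in electronic energy between the separate, relaxed molecules of the two sides at ωB97M-V/def2-TZVP//B3LYP-D3(BJ)/def2-SVP in the gas phase on the heavier-group carbon to carbonyl carbon path, -75.2 kcal/mol, and that on the lighter-group carbon to carbonyl carbon path, -75.8 kcal/mol, are about the same.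

One last pair for comparison: the barrier in electronic energy above the separated molecules at B3LYP-D3(BJ)/def2-SVP in the gas phase on the heavier-group carbon to carbonyl carbon path, -1.4 kcal/mol, and that on the lighter-group carbon to carbonyl carbon path, -1.8 kcal/mol, are about the same.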